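Exam question: trace the step `Fc1cccc([N:5]=[N+:9]=[N-:8])c1.CO/[CH:4]=[CH:7]/C=O>>CO[C@@H:4]1[N:8]=[N:9][N:5](c2cccc(F)c2)[C@H:7]1C=O` from the reactant end to the product end, and state where its transition state lies and how high it stands.

Answer: two bonds have to be made, N5-C7 and N8-C4, and as drawn they join the two reactants at both ends. In the azide `Fc1cccc([N:5]=[N+:9]=[N-:8])c1`, N5 is the nitrogen that carries the fluorinated benzene ring, N9 is the middle nitrogen with the formal positive charge, and N8 is the terminal nitrogen with the formal negative charge. In the alkene `CO/[CH:4]=[CH:7]/C=O`, C4 and C7 share the double bond; C4 carries the methoxy group and C7 carries the aldehyde group. N5 bonds to C7 and N8 bonds to C4, so the product `CO[C@@H:4]1[N:8]=[N:9][N:5](c2cccc(F)c2)[C@H:7]1C=O` holds a ring of five atoms: C4, N8, N9, N5 and C7. In that ring the methoxy group stays on C4, the aldehyde group on C7 and the fluorinated benzene ring on N5. N5-N9 drops to a single bond, C7-C4 drops to a single bond, and the drawing of the product carries neither formal charge. As drawn, from left to right, this step is a 1,3-dipolar cycloaddition of an azide to an alkene.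

For the energies, the level is B3LYP-D3(BJ)/def2-SVP in the gas phase, the energies are given in electronic energy and a barrier is counted from the complex of the two partners, unless something else is named. For the bonds, charges are IAO charges and bond orders are Wiberg bond orders in the IAO basis.

The atoms to watch on the climb are N5 with C7 and N8 with C4. 24% of the way along the stretch of the path in which the bonds change, the electronic energy at B3LYP-D3(BJ)/def2-SVP in the gas phase lies 18.8 kcal/mol above the complex of the two partners; N5-C7 measures 2.30 Å (bond order 0.13), N8-C4 measures 2.31 Å (0.16).

Where does the transition state lie on the way? 49% of the stretch of the path in which the bonds change lies before the transition state.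

How far have the bond changes come at that point? Judged by how far the bond changes have come at the transition state, 40% on average (under 40% early, over 60% late), the transition state is central; the per cent of the stretch says where it lies on the way, which is another measure.

How high is the barrier? The calculation gives a barrier that comes to 23.6 kcal/mol in electronic energy above the complex of the two partners at B3LYP-D3(BJ)/def2-SVP in the gas phase, and beside it stands a barrier that comes to 27.9 kcal/mol in electronic energy above the complex of the two partners at ωB97M-V/def2-TZVP//B3LYP-D3(BJ)/def2-SVP in the gas phase.

At the transition state the reacting atoms form a ring of five atoms, and the arrangement is s-trans: the non-reacting carbonyl group on C7 has its oxygen on the side of its bond to C7 away from the double bond C7-C4. The path has a single stage.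

Beyond the transition state, look again at N5 with C7 and N8 with C4. 73% of the way along the stretch of the path in which the bonds change, the electronic energy at B3LYP-D3(BJ)/def2-SVP in the gas phase lies 15.5 kcal/mol above the complex of the two partners; N5-C7 measures 1.86 Å (bond order 0.65), N8-C4 measures 1.76 Å (0.73).

From the point at 73% of that stretch the energy has 27.4 kcal/mol yet to fall to the minimum at the product end of the path. The whole step shows a reaction energy that comes to -11.9 kcal/mol in electronic energy between the minima at the two ends of the path at B3LYP-D3(BJ)/def2-SVP in the gas phase.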